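What can be read off the drawing before any energy is asked for? In `FC(F)(F)O[C@@H:9]([CH:5]=[CH2:6])[O:7][C:4]#[N:2]` the carbon C9 bears three groups: a trifluoromethoxy group, the vinyl group C5-C6, and the cyanate group bound through O7. The nitrogen N2 sits at the open end of that cyanate, and C6 is the methylene end of the vinyl group. In `FC(F)(F)O/[CH:9]=[CH:5]/[CH2:6][N:2]=[C:4]=[O:7]` the nitrogen is attached to C6 and the trifluoromethoxy group stands on a double bond.

Which bonds have to change for that? N2-C6 forms and O7-C9 breaks. C9-C5 rises to a double bond, and C5-C6 drops to a single bond. Within the old cyanate, C4-O7 rises to a double bond, and N2-C4 drops to a double bond, so an isocyanate is left on C6. At the saddle point the reacting atoms form a ring of six atoms. The saddle point and the minima on both sides of it were optimised at B3LYP-D3(BJ)/def2-SVP in the gas phase; every other level named below is a single point on those geometries.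

How high is the barrier, and how does its value depend on the level that is asked? A convention has to be fixed before anything is quoted: unless something else is named, an energy here is an electronic energy at B3LYP-D3(BJ)/def2-SVP in the gas phase, and a barrier is counted from the reactant at its lowest located minimum.

For the climb itself, on the geometries optimised at B3LYP-D3(BJ)/def2-SVP, the saddle point's and those of the minima on both sides, the barrier in electronic energy above the reactant at its lowest located minimum in the gas phase comes to 12.3 kcal/mol at B3LYP-D3(BJ)/def2-SVP, 19.5 kcal/mol at M06-2X/6-311+G(d,p) and 20.4 kcal/mol at M06-2X/6-31G(d).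

What does the rearrangement give back? The geometry's own level yields a reaction energy of -30.5 kcal/mol in electronic energy between the separate, relaxed molecules of the two sides at B3LYP-D3(BJ)/def2-SVP in the gas phase. One single point delivers a reaction energy of -24.6 kcal/mol in electronic energy between the separate, relaxed molecules of the two sides at M06-2X/6-311+G(d,p)//B3LYP-D3(BJ)/def2-SVP in the gas phase. The other delivers a reaction energy of -23.7 kcal/mol in electronic energy between the separate, relaxed molecules of the two sides at M06-2X/6-31G(d)//B3LYP-D3(BJ)/def2-SVP in the gas phase.

How do the barriers of these two levels stand against the geometry's own level at this one saddle point? Set against B3LYP-D3(BJ)/def2-SVP, M06-2X/6-311+G(d,p)//B3LYP-D3(BJ)/def2-SVP raises the barrier, counted from the reactant at its lowest located minimum, by 7.2 kcal/mol, both in electronic energy in the gas phase. Set against B3LYP-D3(BJ)/def2-SVP, M06-2X/6-31G(d)//B3LYP-D3(BJ)/def2-SVP raises the barrier, counted from the reactant at its lowest located minimum, by 8.1 kcal/mol, both in electronic energy in the gas phase.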